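What can be read off the structures before any energy is asked for? In the reactant `[H]/N=[CH:7]\[CH:6](C)[C:2](N)=[O:4]`, C6 carries a methyl group and stands between two unsaturated carbons: C7, the carbon of the imine group, and C2, the carbonyl carbon of a primary amide, which bears the amino group and O4. In the product `[H]/N=[CH:7]\[O:4]/[C:2](N)=[CH:6]/C`, the imine carbon C7 is attached to O4. The whole change is `[H]/N=[CH:7]\[CH:6](C)[C:2](N)=[O:4]>>[H]/N=[CH:7]\[O:4]/[C:2](N)=[CH:6]/C`.

Which bonds have to change for that? C7-O4 forms and C7-C6 breaks. C2-C6 rises to a double bond, and C2-O4 drops to a single bond. The imine carbon thus migrates from carbon to oxygen across the amide carbon. At the saddle point the reacting atoms C7, C6, C2 and O4 form a ring of four atoms.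

What has to be settled before a barrier can be quoted at all? The convention has to be named: energies are given in electronic energy at B3LYP-D3(BJ)/def2-SVP in the gas phase, unless something else is named, and a barrier is counted from the minimum at the reactant end of the path. The saddle point and the minima on both sides were optimised at B3LYP-D3(BJ)/def2-SVP; the other levels are single points on those geometries.

How much does the height of this saddle point depend on the level that evaluates it? Does the dispersion term matter for it? What happens on going to the other level with its own basis set?

The dispersion question comes up at once, and the calculation gives a plain answer: at B3LYP-D3(BJ)/def2-SVP, in electronic energy, the D3(BJ) dispersion term moves the barrier, counted from the minimum at the reactant end of the path, by 0.6 kcal/mol, which counts as about the same.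

Next comes the change of level, where the calculation finds that in electronic energy in the gas phase, the change from B3LYP-D3(BJ)/def2-SVP to M06-2X/def2-TZVP//B3LYP-D3(BJ)/def2-SVP raises the barrier, counted from the minimum at the reactant end of the path, by 3.0 kcal/mol.

With the shifts known, what are the heights themselves? According to the calculation, the barrier in electronic energy above the minimum at the reactant end of the path in the gas phase, always with the saddle point and the minima on both sides as optimised at B3LYP-D3(BJ)/def2-SVP, comes to 61.4 kcal/mol at B3LYP-D3(BJ)/def2-SVP, 60.8 kcal/mol at B3LYP/def2-SVP and 64.3 kcal/mol at M06-2X/def2-TZVP.

One question remains: where does the product end lie relative to the reactant end? At the geometry's own level the calculation gives a reaction energy of 21.0 kcal/mol in electronic energy between the minima at the two ends of the path at B3LYP-D3(BJ)/def2-SVP in the gas phase. With the dispersion term left out it gives a reaction energy of 19.7 kcal/mol in electronic energy between the minima at the two ends of the path at B3LYP/def2-SVP//B3LYP-D3(BJ)/def2-SVP in the gas phase. The third evaluation yields a reaction energy of 19.7 kcal/mol in electronic energy between the minima at the two ends of the path at M06-2X/def2-TZVP//B3LYP-D3(BJ)/def2-SVP in the gas phase.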